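`CC(C)[C:5]#[N+:3][O-:2].CC[CH:1]=[S:6]`

One position varies in this series: the group on C5. Four groups are tried there: isopropyl, cyclopropyl, ethyl and cyano. A careful reader begins by asking what exactly has been changed and what has been left alone. The isopropyl member, drawn with its labels, is `CC(C)[C:5]#[N+:3][O-:2].CC[CH:1]=[S:6]>>CC[C@H:1]1[O:2][N:3]=[C:5](C(C)C)[S:6]1`. The molecule that carries the group is `[O-][N+]#CC1CC1` in the cyclopropyl member, `CCC#[N+][O-]` in the ethyl member and `N#CC#[N+][O-]` in the cyano member. Each of the four meets the same partner, `CCC=S`.

What do all four share? C5 is joined to N3 by a triple bond, N3 bears a formal plus charge, and O2 bears a formal minus charge. In the partner, C1 is joined to S6 by a double bond. Two bonds form in every member: C5-S6 and O2-C1. At the transition state the reacting atoms form a ring of five atoms: C1, O2, N3, C5 and S6. The product of the isopropyl member is `CC[C@H:1]1[O:2][N:3]=[C:5](C(C)C)[S:6]1`, and there S6-C1 drops to a single bond while C5-N3 is drawn as a double bond. The ethyl chain on C1 belongs to the partner and appears in all four members. It must be kept apart from the ethyl group on C5, which belongs to one member alone.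

Now for what differs, and where it sits. The varied group is bonded directly to C5, one of the atoms that takes up a new bond. From the group's attaching atom, the drawing counts one bond to C5, two to N3 and three to O2. All four members share the ring size and the reacting atoms. The attaching atom divides them. In the isopropyl, cyclopropyl and ethyl members it is a saturated carbon bearing hydrogen. That carbon carries two methyl groups in the isopropyl member, belongs to a three-membered ring in the cyclopropyl member, and carries one methyl group in the ethyl member. In the cyano member it bears no hydrogen and is joined by a triple bond to its own nitrogen. That gives a drawn grouping of three and one. Does that grouping reappear in the energies, or is it a division on the page alone?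

An energy means nothing until its convention is fixed: unless something else is named, an energy here is an electronic energy at ωB97M-V/def2-TZVP on geometries from B3LYP-D3(BJ)/def2-SVP in the gas phase and a barrier is counted from the separated molecules. How high, then, is each climb? The calculation places the four transition states, in rising order of the barrier in electronic energy above the separated molecules at ωB97M-V/def2-TZVP//B3LYP-D3(BJ)/def2-SVP in the gas phase: the cyclopropyl member, 1.1 kcal/mol, and the isopropyl member, 1.3 kcal/mol, and the ethyl member, 2.0 kcal/mol, about the same; the cyano member, 5.7 kcal/mol. Across the series this amounts to a range of 4.6 kcal/mol between the lowest and the highest value of the barrier in electronic energy above the separated molecules at ωB97M-V/def2-TZVP//B3LYP-D3(BJ)/def2-SVP in the gas phase in the series.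

A sceptic also wants a second energy for the same structures. The cyclopropyl member has a barrier of -3.0 kcal/mol in electronic energy above the separated molecules at B3LYP-D3(BJ)/def2-SVP in the gas phase for the cyclopropyl member. The cyano member has a barrier of 2.6 kcal/mol in electronic energy above the separated molecules at B3LYP-D3(BJ)/def2-SVP in the gas phase for the cyano member. For the series, this second energy spans a range of 5.6 kcal/mol between the lowest and the highest value of the barrier in electronic energy above the separated molecules at B3LYP-D3(BJ)/def2-SVP in the gas phase in the series.

Which other quantity changes from member to member along with the barrier? The reaction energy is the obvious one to test. In rising order of the reaction energy in electronic energy between the separate, relaxed molecules of the two sides at ωB97M-V/def2-TZVP//B3LYP-D3(BJ)/def2-SVP in the gas phase: the cyclopropyl member, -50.5 kcal/mol, and the isopropyl member, -50.2 kcal/mol, and the cyano member, -49.9 kcal/mol, and the ethyl member, -49.8 kcal/mol, about the same.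

The next place to look is the transition state itself, and its bond orders and charges need a definition: bond orders are Wiberg bond orders in the IAO basis and charges are IAO charges, at B3LYP-D3(BJ)/def2-SVP. Where on the path do these structures stand? Here the calculation is plain: the transition state is early in all four members. How far have the forming bonds come in each member? On average the two forming bonds stand at 25% of their change in bond order at the transition state of the cyclopropyl member, and on average the two forming bonds stand at 23% of their change in bond order at the transition state of the isopropyl member. On average the two forming bonds stand at 24% of their change in bond order at the transition state of the ethyl member, and on average the two forming bonds stand at 22% of their change in bond order at the transition state of the cyano member.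

An average can hide an uneven pair, and that has to be checked. How evenly do the bonds change? In rising order of the synchronicity at the transition state: the cyano member, 0.87; the cyclopropyl member, 0.99, and the ethyl member, 0.99, and the isopropyl member, 0.99, about the same. Bond by bond, at the transition state of the cyclopropyl member, O2-C1 and C5-S6 are about equally far along, and at the transition state of the isopropyl member, C5-S6 and O2-C1 are about equally far along. Likewise, C5-S6 and O2-C1 are about equally far along at the transition state of the ethyl member.

Bond orders are one measure and distances another. What does the gap between the oxygen and the carbon of the partner look like in the optimised structures? In rising order of the length of O2-C1 at the transition state: the cyclopropyl member, 2.25 Å; the isopropyl member, 2.30 Å, and the ethyl member, 2.31 Å, about the same; the cyano member, 2.42 Å.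

That leaves the charges, taken one atom at a time around the ring. The varied group sits on C5. The first atom to inspect is that one: in rising order of the charge on C5 at the transition state: the cyano member, -0.01 e; the ethyl member, 0.05 e, and the isopropyl member, 0.05 e, and the cyclopropyl member, 0.06 e, about the same. What about the two atoms that meet the partner and the group's own end of the ring? For the oxygen, in rising order of the charge on O2 at the transition state: the cyclopropyl member, -0.33 e, and the ethyl member, -0.33 e, and the isopropyl member, -0.33 e, about the same; the cyano member, -0.27 e. For the sulfur, in rising order of the charge on S6 at the transition state: the cyclopropyl member, -0.12 e, and the ethyl member, -0.10 e, and the isopropyl member, -0.10 e, about the same; the cyano member, -0.01 e. One atom remains, the carbon of the partner, and it has to be read member by member. The optimised structures have C1 with a charge of -0.15 e at the transition state of the cyclopropyl member and C1 with a charge of -0.15 e at the transition state of the isopropyl member. Beside these stand C1 with a charge of -0.15 e at the transition state of the ethyl member and C1 with a charge of -0.16 e at the transition state of the cyano member.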